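`Clc1ccccc1[N:1]=[N+:5]=[N-:6].NC(=O)[CH:3]=[CH2:2]>>NC(=O)[C@@H:3]1[N:6]=[N:5][N:1](c2ccccc2Cl)[CH2:2]1`

`C[N:1]=[N+:5]=[N-:6].NC(=O)[CH:3]=[CH2:2]>>C[N:1]1[N:5]=[N:6][C@H:3](C(N)=O)[CH2:2]1`

Taken from left to right as drawn, each of the two reactions is a 1,3-dipolar cycloaddition of an azide to an alkene.

The 2-chlorophenyl member and the methyl member share one left-hand partner, an alkene in which the terminal methylene carbon C2 is doubly bonded to C3, and C3 carries a primary amide group. The other left-hand molecule of each member is an organic azide, an unbranched chain of the three nitrogen atoms N1, N5 and N6. N1 is doubly bonded to N5, N5 bears a formal positive charge and N6 a formal negative charge. The right-hand side of each member holds a single molecule with no formal charges, built around a five-membered ring of N1, N5, N6, C3 and C2. Two bonds stand on the right-hand side that the left-hand side lacks: N1-C2 forms, and N6-C3 forms. No pair of bonded atoms is parted, while N1-N5 drops to a single bond and C2-C3 drops to a single bond. The one group that is changed is the substituent on N1: a 2-chlorophenyl group in the 2-chlorophenyl member, a methyl group in the methyl member. On both sides this group sits directly on N1, an atom whose bonds change. It is also next to N5 on both sides, and next to C2 on the right-hand side. The chlorine atom of the 2-chlorophenyl group sits further off, on the ring carbon adjacent to the one bonded to N1.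

For both members the reaction energy is taken between the separate, relaxed molecules of the two sides, right-hand side less left-hand side; two reaction energies within 1.0 kcal/mol of each other are too close to call; otherwise the more negative one is named as the lower; structures are not part of the comparison: reactants and products are the gas-phase ones in both media; neither the kind of energy nor the level changes: each number is an electronic reaction energy at B3LYP-D3(BJ)/def2-SVP. Taken in the gas phase, the reaction energy is -30.3 kcal/mol in the 2-chlorophenyl member's case and -31.9 kcal/mol in the methyl member's: a difference of 1.6 kcal/mol, and the methyl member lies lower. In a conductor-like polarizable continuum model of acetonitrile, -28.8 kcal/mol is computed as the reaction energy of the 2-chlorophenyl member, -29.8 kcal/mol as that of the methyl member: too close to call, the difference being 1.0 kcal/mol. The methyl member's reaction energy less the 2-chlorophenyl member's equals the energy of an exchange on paper, in which the methyl member's reaction runs forwards and the 2-chlorophenyl member's backwards. The 2-chlorophenyl member's reaction energy shifts by +1.5 kcal/mol between the gas phase and the conductor-like model of acetonitrile; the methyl member's shifts by +2.1 kcal/mol; the difference reads -1.6 kcal/mol in the gas phase and -1.0 kcal/mol in the conductor-like model of acetonitrile and so changes by 0.6 kcal/mol. The count for this class covers 837 pairs built from 758 reactions: the median sizes are 1.0 kcal/mol for the shift of a reaction energy and 0.5 kcal/mol for the change of a difference; in eight pairs out of ten the change stays at 1.3 kcal/mol or less; a lower member is named in the gas phase in 574 pairs; in the conductor-like model of acetonitrile that member stays lower in 505, gives way in 8, and the call is too close in 61; this pair was itself counted for the class. On a further pair from this class, the difference in the gas phase is kept as the estimate in the conductor-like model of acetonitrile, with 1.3 kcal/mol either way covering eight cases out of ten; in 505 of the 574 ranked pairs the lower member stays the same; for a single reaction energy the median shift is 1.0 kcal/mol: at least twice a difference's 0.5 kcal/mol; the counts compare one setting with the other and give no verdict on the continuum model. Held against that rule, this pair's difference changes by 0.6 kcal/mol, within the rule's 1.3 kcal/mol; and a ranking is possible in the gas phase (the methyl member lower) but not in the conductor-like model of acetonitrile.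

How often such an estimate holds was counted on some computed cases of the class; for further cases it may hold less often.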